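What can be trusted before any energy is known? Only the drawing, so the drawing comes first. Take the bromo member, `Br[c:9]1[cH:5][cH:1]o[cH:3]1.FC(F)[CH:8]=[O:4]>>FC(F)[C@@H:8]1[C@H:3]2O[C@H:1]([CH:5]=[C:9]2Br)[O:4]1`. The furan ring `Br[c:9]1[cH:5][cH:1]o[cH:3]1` carries its group on C9, and C9 is bonded directly to C3, one of the two ring carbons that react. The other reacting ring carbon, C1, sits next to the ring oxygen and to C5, which bears a hydrogen. The aldehyde `[O:4]=[CH:8]C(F)F` brings C8, which carries the difluoromethyl group, and the carbonyl oxygen O4. Two bonds form, C3-C8 and C1-O4. C8-O4 drops to a single bond and C9-C5 rises to a double bond. At the transition state the reacting atoms form a ring of six atoms.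

What differs between the members? One group on C9, right beside the carbon that bonds to C8. The phenyl member `c1ccc(-[c:9]2[cH:5][cH:1]o[cH:3]2)cc1` attaches a ring carbon to C9, the methoxy member `COc1ccoc1` an oxygen, the trimethylsilyl member `C[Si](C)(C)c1ccoc1` a silicon, and the bromo member a halogen. The aldehyde is the same throughout.

What could be said of the barriers from these structures alone? The forecaster reasoned that the difluoromethyl group would make C8 strongly electrophilic, so the barrier should fall as the furan ring became more electron-rich. The forecaster judged the methoxy group a strong donor and expected that it would give the lowest barrier. The phenyl group was thought to be a weaker donor able to spread charge appearing at C9, and it should come next. The trimethylsilyl group was thought to stabilise that charge less well than an aryl ring, and it should come third. The bromo group should draw electron density from the ring, and it should give the highest barrier.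

That is a claim, and it needs numbers. Before any energy is quoted, unless the sentence names something else, read every energy as electronic energy at ωB97M-V/def2-TZVP on geometries from B3LYP-D3(BJ)/def2-SVP in the gas phase and every barrier as measured from the separated molecules. The blind forecast that the barriers would rise in the order the methoxy member, the phenyl member, the trimethylsilyl member and the bromo member holds as far as the calculation tells them apart: in rising order of the barrier in electronic energy above the separated molecules at ωB97M-V/def2-TZVP//B3LYP-D3(BJ)/def2-SVP in the gas phase: the methoxy member, 11.3 kcal/mol; the phenyl member, 15.2 kcal/mol; the trimethylsilyl member, 16.3 kcal/mol, and the bromo member, 17.3 kcal/mol, about the same. How wide is the spread? It comes to a range of 6.0 kcal/mol between the lowest and the highest value of the barrier in electronic energy above the separated molecules at ωB97M-V/def2-TZVP//B3LYP-D3(BJ)/def2-SVP in the gas phase in the series.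

Can the saddle points themselves be told apart? One convention is needed for that: by bond order is meant the Wiberg bond order in the IAO basis, by charge the IAO charge, at B3LYP-D3(BJ)/def2-SVP. The transition state is central in all four members. The optimised structures show lengths of 1.86 Å for C3-C8 and 2.05 Å for C1-O4 at the transition state of the bromo member, and beside them stand lengths of 1.83 Å for C3-C8 and 2.08 Å for C1-O4 at the transition state of the phenyl member. Two further structures carry lengths of 1.82 Å for C3-C8 and 2.11 Å for C1-O4 at the transition state of the methoxy member and lengths of 1.84 Å for C3-C8 and 2.05 Å for C1-O4 at the transition state of the trimethylsilyl member.

Which of the two new bonds has moved on at each saddle point? At the transition state of the bromo member, C1-O4 is less advanced than C3-C8; C3-C8 is further along than C1-O4 at the transition state of the phenyl member. C3-C8 is further along than C1-O4 at the transition state of the methoxy member; C3-C8 is further along than C1-O4 at the transition state of the trimethylsilyl member.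

And the carbonyl oxygen, does its charge shift from member to member? In rising order of the charge on O4 at the transition state: the methoxy member, -0.53 e; the phenyl member, -0.50 e, and the trimethylsilyl member, -0.49 e, and the bromo member, -0.48 e, about the same.

One quantity remains to be checked: what each reaction yields overall. The calculation gives a reaction energy of -6.0 kcal/mol in electronic energy between the separate, relaxed molecules of the two sides at ωB97M-V/def2-TZVP//B3LYP-D3(BJ)/def2-SVP in the gas phase for the bromo member. Beside it stands a reaction energy of -6.9 kcal/mol in electronic energy between the separate, relaxed molecules of the two sides at ωB97M-V/def2-TZVP//B3LYP-D3(BJ)/def2-SVP in the gas phase for the phenyl member. Then comes a reaction energy of -9.5 kcal/mol in electronic energy between the separate, relaxed molecules of the two sides at ωB97M-V/def2-TZVP//B3LYP-D3(BJ)/def2-SVP in the gas phase for the methoxy member. There remains a reaction energy of -5.5 kcal/mol in electronic energy between the separate, relaxed molecules of the two sides at ωB97M-V/def2-TZVP//B3LYP-D3(BJ)/def2-SVP in the gas phase for the trimethylsilyl member. Does the reaction energy go along with the barrier here?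

Among the four members, in every pair that differs in both, the lower barrier in electronic energy above the separated molecules at ωB97M-V/def2-TZVP//B3LYP-D3(BJ)/def2-SVP in the gas phase goes with the lower reaction energy between the separate, relaxed molecules of the two sides; in one further pair the barrier differs though the reaction energy does not.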